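Which bonds have to be made and broken, by atom label, in `C[C:7](C)=[N+:4]=[N-:8].CC1(C)CC(C)(C)[C:6]1=[S:1]>>CC1(C)CC(C)(C)[C:6]12[N:8]=[N:4][C:7](C)(C)[S:1]2`?

The step drawn here, read from left to right, is a 1,3-dipolar cycloaddition of a diazo compound to a thiocarbonyl group.

Two bonds form: C7-S1 and N8-C6. None of the drawn connections is cut outright: S1-C6 drops to a single bond, and C7-N4 drops to a single bond. The first reactant, `C[C:7](C)=[N+:4]=[N-:8]`, is a diazo compound: C7 carries two methyl groups and is joined to the chain of N4 and N8, with a formal plus charge on N4 and a formal minus charge on N8. The second reactant, `CC1(C)CC(C)(C)[C:6]1=[S:1]`, is a thioketone: C6 is a member of a four-membered carbon ring and bears the doubly bonded sulfur S1. Each ring neighbour of C6 carries two methyl groups, and the remaining ring atom is a methylene carbon. Neither C6 nor C7 bears a hydrogen. The product, `CC1(C)CC(C)(C)[C:6]12[N:8]=[N:4][C:7](C)(C)[S:1]2`, is a spiro compound with no formal charges. C6 is the spiro atom, shared by the four-membered ring and a new five-membered ring of S1, C6, N8, N4 and C7. Within that new ring a double bond joins N8 to N4.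

One set of geometries, optimised at B3LYP-D3(BJ)/def2-SVP, serves both levels; reaction energies are differences between the separate, relaxed molecules of the two sides; electronic energies in the gas phase are used throughout.

From M06-2X/def2-TZVP to ωB97M-V/def2-TZVP this step's reaction energy goes from -34.8 kcal/mol to -38.9 kcal/mol: a shift of -4.1 kcal/mol.

In this class, with 71 steps counted, the shift has a median of -3.3 kcal/mol, eight of ten from -4.0 kcal/mol to -2.6 kcal/mol; among those counted, this step lies under that span.

Given a further step of the class, the estimate of the reaction energy at ωB97M-V/def2-TZVP is the value at M06-2X/def2-TZVP less 3.3 kcal/mol; the margin is 0.7 kcal/mol, as far as that span reaches from the median; the margin is on the shift between the two levels alone, not on how accurate either level is.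

For this step the rule yields -34.8 kcal/mol less 3.3 kcal/mol, that is -38.1 kcal/mol; at ωB97M-V/def2-TZVP the calculation gives -38.9 kcal/mol; 0.8 kcal/mol apart, outside the margin.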